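`[H]/N=[C:8](\C)[C:5](=[C:9](N)N)[NH2:1]`

C9-C8 forms and C5-C8 breaks in this step: `[H]/N=[C:8](\C)[C:5](=[C:9](N)N)[NH2:1]>>[H]/N=[C:8](\C)[C:9](N)(N)[C-:5]=[NH2+:1]`. What is called its class here: steps of two public data sets, computed anew, whose bonds form, break and change in order between the same elements and in the same pattern as this one's.

The reactant, `[H]/N=[C:8](\C)[C:5]([NH2:1])=[C:9](N)N`, is a neutral open-chain alkene, with its carbon-carbon double bond between C5 and C9. C9 bears two amino groups. C5 bears the amino nitrogen N1 and is joined by a single bond to C8. C8 is an imine carbon: it bears a methyl group and a doubly bonded nitrogen that carries one hydrogen. The reactant has three amino groups in all, and each of the two alkene carbons has two substituents besides its alkene partner's bond.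

In this step the imine carbon C8 passes from C5 to the neighbouring C9, and it takes its methyl group and its imine nitrogen along. C5-N1 rises to a double bond. C5-C9 drops to a single bond. At the saddle point, C5, C8 and C9 form a ring of three atoms, and C5-N1 lies outside that ring.

The product, `[H]/N=[C:8](\C)[C:9](N)(N)[C-:5]=[NH2+:1]`, is drawn as an open chain with the new C9-C8 bond. C9 now bears four singly bonded neighbours: its two amino groups, C5 and C8. C5 bears two neighbours, C9 and N1, and a formal negative charge. N1, doubly bonded to C5, bears two hydrogens and a formal positive charge.

On geometries from B3LYP-D3(BJ)/def2-SVP throughout: electronic energies in the gas phase, with barriers from the minimum at the reactant end of the path. 71.9 kcal/mol at M06-2X/def2-TZVP, 71.6 kcal/mol at ωB97M-V/def2-TZVP: this step's barrier moves by -0.3 kcal/mol between the two. Its class, 116 steps computed alike, has a median of -0.3 kcal/mol for that change, with eight of ten from -1.1 kcal/mol to +0.6 kcal/mol: this step lies inside that span. The class's median move, -0.3 kcal/mol, is small: what counts on a next step of this class computed alike is the allowance: the barrier at M06-2X/def2-TZVP with the median added came within 0.9 kcal/mol of the barrier at ωB97M-V/def2-TZVP in eight of ten or more of these steps. On this step itself 71.9 kcal/mol with the median added gives 71.6 kcal/mol, 0.0 kcal/mol from the 71.6 kcal/mol at ωB97M-V/def2-TZVP: within that allowance; without the median added the miss is 0.3 kcal/mol; this step is itself among the 116 steps counted.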